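The bonds to be made and broken are read off the labelled reaction `[BH3-:9][NH3+:4].COC[N:3]=[C:8](C)C>>[BH2:9][NH2:4].COC[NH:3][CH:8](C)C`. As drawn, from left to right, this step is a transfer of two hydrogens from an amine borane to an imine. H4-N4 breaks and H4-N3 forms: H4 passes from N4 of the amine borane to N3 of the imine. B9-H9 breaks and H9-C8 forms: H9 passes from B9 to C8. C8-N3 drops to a single bond. The amine borane is drawn with a formal negative charge on B9 and a formal positive charge on N4, each of these atoms bearing three hydrogens. In the imine, C8 carries two methyl groups and N3 carries a methoxymethyl group, whose methylene carbon stands between N3 and the ether oxygen. On the product side, B9 and N4 each bear two hydrogens and no formal charge, and C8 stands in an isopropyl group on N3. The geometries are those optimised in the gas phase, and a solvent model enters by single-point energies on them; as its zero a barrier has the separated molecules; barriers are told in electronic energy, at B3LYP-D3(BJ)/def2-SVP. The barrier of this step is 3.1 kcal/mol in the gas phase, 9.5 kcal/mol in a conductor-like polarizable continuum model of toluene; that makes a shift of +6.4 kcal/mol. Looking at all 117 counted steps of this class, the same change of medium shifts the barrier by +5.2 kcal/mol in the median, and by +3.7 kcal/mol to +6.1 kcal/mol in eight of ten; this step, itself counted, lies above that span. As for a further step of this class, add 5.2 kcal/mol to the value in the gas phase, and the result estimates that step's barrier in the conductor-like model of toluene, in most cases within 1.5 kcal/mol, the span's greatest distance from the median; the margin is as wide as the shift scatters in the class and says nothing of a model's accuracy. On the present step 3.1 kcal/mol plus 5.2 kcal/mol comes out at 8.3 kcal/mol; the barrier computed in the conductor-like model of toluene is 9.5 kcal/mol, and that leaves 1.2 kcal/mol, inside the margin; without the 5.2 kcal/mol of the rule the gap is 6.4 kcal/mol; a step past the span's end nearer the median may still be inside the margin, which goes by the longer side.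

How often such an estimate holds was counted on some computed cases of the class; for further cases it may hold less often.

On the same geometries the more reliable ωB97M-V/def2-TZVP gives this step a gas-phase barrier of 10.9 kcal/mol.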